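What could the forecaster see? The drawn structures, the bonds that change, the level and the medium. It could see no number from the calculation. You sit in that seat now. Here is the step: `C[N:6]=[N+:1]=[N-:9].CCO[C:7]1=[CH:2]CCCC1>>CCO[C@@:7]12CCCC[C@@H:2]1[N:9]=[N:1][N:6]2C`. The step drawn here, read from left to right, is a 1,3-dipolar cycloaddition of an azide to an alkene. Partner A is `C[N:6]=[N+:1]=[N-:9]`, which bears N1, N6 and N9, and partner B is `CCO[C:7]1=[CH:2]CCCC1`, which bears C2 and C7.

Read the drawing with me. In partner A, N6 carries a methyl group, N1 stands in the middle of the chain and N9 is the free end. In partner B, a six-membered ring holds the C7-C2 double bond. C7 bears the ethoxy group and C2 bears one hydrogen. What has to happen? N6-C7 forms and N9-C2 forms, and a new five-membered ring closes through N6, N1, N9, C2 and C7. C7-C2 drops to a single bond, and N6-N1 drops to a single bond too.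

Now follow the forecaster's reasoning. The forecaster reasoned that the oxygen of the ethoxy group would push electron density onto C2. It thought that C2 would be the nucleophilic end of the double bond. It thought that N9 would be the electrophilic end of the azide. The forecaster concluded that N9-C2 should be the leading contact. It expected N6-C7 to trail because the groups on C7 and N6 would push that distance out. The forecaster thought the polarization of the frontier orbitals would push the same way. It guessed a length for each forming bond, with N6-C7 the longer one.

How high should the climb be? The forecaster reasoned that the electron-rich double bond would narrow the orbital gap, and that the polarization would open a cheaper path. It expected the substituted ring alkene and the lost oxygen conjugation to push the other way. The forecaster balanced these effects and guessed one value for the barrier. And where on the path should the saddle point lie? The forecaster reasoned that a strongly exothermic step with long partial bonds would have a central transition state.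

Now open the calculation. The saddle point carries a single imaginary frequency of 367i cm-1, and the path runs in one stage. Start with the bond at C2. The optimised structure has N9-C2 at 2.02 Å at the transition state. The forecast of 2.15 Å for N9-C2 proved 0.13 Å too long, which counts as a hit. For the bond at C7, the computed structure has N6-C7 at 2.28 Å. The forecast of 2.45 Å for N6-C7 proved 0.17 Å too long. Where do these distances end up? The product end of the path has N6-C7 at 1.46 Å at the product end of the path and N9-C2 at 1.48 Å. What moves in the imaginary mode? There, N9-C2 makes up 71% of the stretching of the two forming bonds in the imaginary mode, and N6-C7 makes up 29% of the stretching of the two forming bonds in the imaginary mode.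

Turn from distances to bonding: bond orders are Wiberg bond orders in the IAO basis and charges are IAO charges, at B3LYP-D3(BJ)/def2-SVP. The saddle point has an N9-C2 bond order of 0.45 at the transition state and an N6-C7 bond order of 0.24. The two bonds that drop from double to single show an N6-N1 bond order of 1.42 and a C7-C2 bond order of 1.38. How far have the new bonds come? N9-C2 has made 46% of its change in bond order, and N6-C7 has made 26% of its change in bond order. On average the two forming bonds stand at 36% of their change in bond order. Now the place of the saddle point on the path: the blind forecast that the transition state would be central does not hold: this is an early transition state.

Which way does charge go? Partner B has given up 0.22 e of charge at the transition state, and partner A has taken up 0.22 e of charge at the transition state. Look at the frontier orbitals beside that: partner B has the HOMO of partner B at -5.8 eV at B3LYP-D3(BJ)/def2-SVP, and partner A has the LUMO of partner A at -0.8 eV at B3LYP-D3(BJ)/def2-SVP. The gap from the HOMO of partner B to the LUMO of partner A at B3LYP-D3(BJ)/def2-SVP, 5.0 eV, is smaller than the gap from the HOMO of partner A to the LUMO of partner B at B3LYP-D3(BJ)/def2-SVP, 8.1 eV.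

Energies come next, and unless something else is named, barriers are counted from the separated molecules and given in electronic energy, in the gas phase, at ωB97M-V/def2-TZVP//B3LYP-D3(BJ)/def2-SVP. What does it cost to bend the partners? For partner A the calculation has 27.5 kcal/mol of electronic energy to distort partner A into its transition-state shape at B3LYP-D3(BJ)/def2-SVP in the gas phase. Partner B needs 11.5 kcal/mol of electronic energy to distort partner B into its transition-state shape at B3LYP-D3(BJ)/def2-SVP in the gas phase. Against these stands an electronic interaction energy of -22.8 kcal/mol between the two distorted partners at the transition state at B3LYP-D3(BJ)/def2-SVP in the gas phase. The step as a whole comes with a reaction energy of -32.0 kcal/mol at ωB97M-V/def2-TZVP//B3LYP-D3(BJ)/def2-SVP in the gas phase, in electronic energy, between the separate, relaxed molecules of the two sides.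

How high is the climb, then? One figure is a barrier of 16.1 kcal/mol at B3LYP-D3(BJ)/def2-SVP in the gas phase, in electronic energy, above the separated molecules. The other figure is a barrier of 22.7 kcal/mol at ωB97M-V/def2-TZVP//B3LYP-D3(BJ)/def2-SVP in the gas phase, in electronic energy, above the separated molecules. The blind forecast of 18.0 kcal/mol for the barrier in electronic energy above the separated molecules at ωB97M-V/def2-TZVP//B3LYP-D3(BJ)/def2-SVP in the gas phase proved 4.7 kcal/mol too low.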